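In the step `Fc1cc[n:9][c:1]([N:2]=[N+:8]=[N-:3])c1>>Fc1cc[n:9]2[n:3][n:8][n:2][c:1]2c1`, a pyridine ring carries an azide group on C1, and C1 stands directly beside the ring nitrogen N9. As drawn, from left to right, this step is an azide-tetrazole ring closure.

The reactant is a fluorinated azidopyridine. Its azide chain runs from C1 through N2 and N8 to the terminal N3, with a formal positive charge on N8 and a formal negative charge on N3. N3 is bonded to N8 alone. N9 has two ring neighbours, C1 and a ring carbon bearing hydrogen, and carries no substituent. The other neighbour of C1 is also a ring carbon bearing hydrogen, and the fluorine atom stands on the next ring carbon, across the ring from N9. The product is a fused bicyclic molecule in which a tetrazole ring and a six-membered ring share the atoms C1 and N9. The five-membered ring consists of N9, N3, N8, N2 and C1: four nitrogens and one carbon. The one new bond is N9-N3, which closes that ring, and no bond is gone. C1-N2, single in the reactant, gains double-bond character in the product. The product as drawn carries no formal charge.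

All energies are electronic energies in the gas phase; each reaction energy is taken between the reactant and the product, each at its lowest located minimum; one set of geometries, optimised at B3LYP-D3(BJ)/def2-SVP, serves both levels. For this step the calculation gives a reaction energy of 3.8 kcal/mol at B3LYP/def2-SVP and of 3.0 kcal/mol at B3LYP-D3(BJ)/def2-SVP; the shift is -0.8 kcal/mol. Within the class, over 401 counted steps, the shift has its median at -0.8 kcal/mol; -1.2 kcal/mol to -0.3 kcal/mol holds eight of ten; among those counted, this step lies inside that span. On a further step of the class, its reaction energy at B3LYP/def2-SVP less 0.8 kcal/mol stands for the one at B3LYP-D3(BJ)/def2-SVP, allowing 0.5 kcal/mol, as far as that span reaches from the median; it is the shift's spread that the margin measures: how near either level comes to the true value is another matter. On this step 3.8 kcal/mol less 0.8 kcal/mol gives 3.0 kcal/mol, which is the value computed at B3LYP-D3(BJ)/def2-SVP to the tenth. B3LYP-D3(BJ)/def2-SVP puts this step's reaction energy too high: on the same geometries ωB97M-V/def2-TZVP gives -2.7 kcal/mol. In electronic energy the step is therefore downhill, not uphill.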